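`COC(=O)[C@@H]1CCC[N:9]1[C@@H:3]1[CH2:2][NH:1][CH2:4][CH2:5][C@H:7]1[NH:6]S(=O)(=O)c1ccc(C)cc1`

A: The part that moves is the ring C3-C2-N1-C4-C5-C7, and the whole molecule is this: `COC(=O)[C@@H]1CCC[N:9]1[C@@H:3]1[CH2:2][NH:1][CH2:4][CH2:5][C@H:7]1[NH:6]S(=O)(=O)c1ccc(C)cc1`.

B: What happens here is a piperidine ring moving out of its chair. No bond forms or breaks along the path, and start and end are drawn alike. N1 carries H1, C3 carries N9 of a pyrrolidine ring whose neighbouring carbon bears a methyl ester, and C7 carries N6 of a tolyl sulfonamide.

A: How do those groups stand?

B: N9 on C3 is equatorial, H1 on N1 is axial and N6 on C7 is equatorial in the starting chair.

A: Where does the ring go from there?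

B: A chair stands at the start and a boat-like form at the end. This is the first leg of a ring inversion; the way on to the other chair was not computed.

A: What produced the numbers?

B: The origin of the energies and coordinates is a neural network potential named OrbMol v2. A forecast was written first, from the drawing and the motion alone.

A: Tell me its reasoning.

B: The forecaster began with C7 across the ring from N1 and C3 next to C7, and saw N9 and N6 gauche on neighbouring carbons, placed for the hydrogen on N6 to reach N9 or the ester carbonyl, which made the start look organised and somewhat stabilised. Leaving the chair was taken to cost what a plain ring of this kind costs, torsional eclipsing through a crest like a half-chair, a little softened by the carbon-nitrogen bonds and free of hindrance from the small hydrogen H1. The forecaster then added some strain at the crest, where the gauche angle between the two large groups was squeezed and the hydrogen contact partly disturbed. Against this, the forecaster reasoned that a boat-like form brought C7 and N1 toward each other, letting N6 lean across the ring and offer its acidic hydrogen to the lone pair of N1. A twist, the forecaster added, also let both large groups stay pseudo-equatorial. The forecaster therefore looked for a barrier near the normal value and an end form a little below the usual twist-boat energy.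

A: And the calculation?

B: Gas-phase electronic energy is meant, counted from the starting form. The path climbs from there to a saddle point 11.8 kcal/mol above the start. The path was followed from one starting conformer. On the barrier the forecaster named 10.0 kcal/mol, which is 1.8 kcal/mol too low. The second minimum sits 7.4 kcal/mol above the first. On the end minus the start the forecaster offered 4.2 kcal/mol, which is 3.2 kcal/mol too low. The end form keeps a return barrier of 4.4 kcal/mol.

A: What does the ring do along the way?

B: At the transition state the total pucker of the ring comes to 0.55 Å; it is 0.55 Å in the chair and 0.71 Å in the boat-like form.

A: And the nitrogen N1?

B: The angle sum at N1 goes from about 330° in the chair to 332° at the saddle point and to about 335° in the boat-like form.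

A: What was the model trained on?

B: The potential was built to copy ωB97M-V with def2-TZVPD.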